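As drawn, the two partners are `C=[CH:2][N:5]=O` and `N[NH2:9]`. In the nitroso compound the reacting carbon C2 is one end of a vinyl group and carries the nitroso nitrogen N5, which is doubly bonded to oxygen. In the hydrazine the reacting nitrogen N9 carries the hydrogen H9 and has an amino group as its neighbour. The labelled equation is `C=[CH:2][N:5]=O.N[NH2:9]>>C=[CH2:2].N[NH:9][N:5]=O`. Four bonds change. H9-C2 forms and N9-N5 forms, while N9-H9 breaks and C2-N5 breaks. The products are `C=C` and `NNN=O`, and the four reacting atoms make up a ring of four atoms at the transition state.

What would one expect from these structures alone? The forecaster reasoned that N5 should be electrophilic through its polarised nitroso group and that N9 should be a good nucleophile helped by the neighbouring amino group. It therefore expected N9 to attach itself to N5 as the opening event. The forecaster argued that this attack would weaken the link between C2 and N5 and that H9 would be handed over to C2 only afterwards. The path was thus expected to pass a single transition state in two recognisable stages, attachment of nitrogen and then transfer of hydrogen with release of the alkene. The forecaster judged that bond making and bond breaking should be roughly balanced, so that the transition state should be central. The forecaster thought that a bridging hydrogen in a four-centre arrangement and the cutting of a sturdy bond at an unsaturated carbon should make the barrier large.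

Two conventions are needed for following the path. For the energies, what follows is electronic energy at B3LYP-D3(BJ)/def2-SVP in the gas phase wherever nothing else is named, with each barrier counted from the complex of the two partners. For the bonds, the bond orders are of Wiberg's kind, in the IAO basis.

On the reactant side of the path the thing to look at is where the two heavy-atom contacts of N5 stand while H9 still sits on N9: at 25% of the stretch of the path in which the bonds change the electronic energy at B3LYP-D3(BJ)/def2-SVP in the gas phase is 30.4 kcal/mol above the complex of the two partners, with H9-C2 at 2.13 Å (bond order 0.02), N9-N5 at 2.04 Å (0.30), N9-H9 at 1.01 Å (0.89), C2-N5 at 1.87 Å (0.76).

The next matter is the top of the profile and its location. In the calculation, the transition state lies at 47% of the stretch of the path in which the bonds change. The climb to it amounts to a barrier of 52.5 kcal/mol in electronic energy above the complex of the two partners at B3LYP-D3(BJ)/def2-SVP in the gas phase. A single-point evaluation on the same geometry yields a barrier of 65.5 kcal/mol in electronic energy above the complex of the two partners at ωB97M-V/def2-TZVP//B3LYP-D3(BJ)/def2-SVP in the gas phase. As regards the height, the blind forecast of 42.0 kcal/mol for the barrier in electronic energy above the complex of the two partners at B3LYP-D3(BJ)/def2-SVP in the gas phase came out 10.5 kcal/mol too low. The blind forecast that the transition state would be central holds: judged by how far the bond changes have come, the transition state is central.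

Beyond the top, attention turns to the hydrogen and to the distance between N5 and its two neighbours in the ring: at 74% of the stretch of the path in which the bonds change the electronic energy at B3LYP-D3(BJ)/def2-SVP in the gas phase is 22.8 kcal/mol above the complex of the two partners, with H9-C2 at 1.08 Å (bond order 0.88), N9-N5 at 1.83 Å (0.70), N9-H9 at 1.87 Å (0.05), C2-N5 at 2.43 Å (0.06).

How do the four changes distribute themselves over the path? For the two forming bonds, H9-C2 is half changed at 48% of the stretch of the path in which the bonds change, and N9-N5 is half changed at 67% of that stretch. For the two breaking bonds, N9-H9 is half changed at 47% of that stretch, and C2-N5 is half changed at 42% of that stretch. On the profile of the event as a whole, the blind forecast that the path would run in two stages does not hold: along the path the bonds change in one stage. Concerning the sequence of the two new bonds, the forecast that N9-N5 would change before H9-C2 along the path meets numbers that point both ways: the bond orders on the reactant side put N9-N5 ahead, but the points of half change lean against the forecast and put H9-C2 ahead, though that bond does not lead by enough on every measure for a firm call.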